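`C=C(C(=O)/C(=C\C(=O)OC)OC)[C@H](C)[C:6](C)=[O:7].[FeH2:8]<-1<-2(<-[P:9](C)(CC[NH:5]2CC[P:3]1(C)C)C)<-[C-]#[O+]`

Begin with the organic partner, a methyl ketone with its carbonyl group at C6-O7, which has no covalent bond to the iron complex. C6 is bonded to a carbon bearing a methyl group, and that carbon to an alkene carbon with a terminal methylene group and a second ketone, which leads on to a methoxy-substituted alkene ending in a methyl ester. Here is the step: `C=C(C(=O)/C(=C\C(=O)OC)OC)[C@H](C)[C:6](C)=[O:7].[FeH2:8]<-1<-2(<-[P:9](C)(CC[NH:5]2CC[P:3]1(C)C)C)<-[C-]#[O+]>>C=C(C(=O)/C(=C\C(=O)OC)OC)[C@H](C)[C@H:6](C)[O-:7].[FeH+:8]<-1<-2(<-[P:3](C)(CC[NH:5]2CC[P:9]1(C)C)C)<-[C-]#[O+]`

The neural network potential OrbMol v2 yielded both geometries and energies. In the drawing an arrow marks a bond for which the ligand gives both electrons. At the start the two drawn molecules lie together as one complex. What sits on the metal? In the starting complex Fe8 bears carbon monoxide and an amine pincer with two dimethylphosphino arms. The hydrides H8a and H8b sit on Fe8 as well, and H5 sits on N5. By the drawing, C6-H8a forms, and Fe8-H8a breaks. The step is the shift of a hydride from a pincer complex of iron to a carbonyl group, as far as the ion pair. All three points were computed with paired spins, as a singlet.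

The forecaster was given the drawing, the kind of step, the method and a note on the starting form, but no number. The forecaster began with H8b, which pushed hard on H8a across the metal and left that hydride unusually hydridic and weakly held, while the electron-rich phosphino arms and the amine kept iron rich despite the carbon monoxide. It judged C6 only moderately electrophilic, a methyl ketone carbon with a branched neighbour and a faint inductive pull from the nearby enone, and it reasoned that the little phosphine methyl groups left the approach open. H5 was taken to hold O7 from the outset and to tighten as charge built on oxygen, making this contact the main support of the saddle point and the ion pair, and that stabilised minimum served as the reference for the barrier. Charge separation in the gas phase looked costly, yet the tight pair and the remaining hydride H8b on the cation seemed to offset much of it, leaving the step moderately uphill. It reasoned that an uphill step pointed to a somewhat late saddle point, with Fe8-H8a well stretched.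

How far has the hydride travelled? C6-H8a is 1.61 Å at the saddle, and Fe8-H8a is 1.67 Å in the transition state. The guess of 1.60 Å for C6-H8a at the transition state proved 0.01 Å too short, and for Fe8-H8a at the transition state the forecast stood at 1.75 Å, 0.08 Å too long. What of the amine proton? O7···H5 stands at 1.73 Å at the transition state, and at the saddle point N5-H5 stands at 1.04 Å. O7-C6 is 1.26 Å at the saddle. Fe8-H8b is 1.53 Å in the transition structure, and Fe8-N5 is 2.06 Å in the transition structure. Fe8-P3 reads 2.19 Å at the transition state, and at the transition state Fe8-P9 is 2.18 Å. Bond lengths at the start and the end are left out, as too few were checked.

OrbMol v2 approximates ωB97M-V/def2-TZVPD; a small network taught at that level on similar steps corrected the electronic energies. Zero-point energy is left out of the electronic energies, while a hydrogen moves in this step. Gas-phase electronic energy is meant, counted from the starting minimum. The step climbs an activation barrier of 7.1 kcal/mol. The start is one located arrangement of the partners, in one conformer, which need not be the lowest. For the barrier the guess stood at 11.0 kcal/mol, 3.9 kcal/mol too high. Counted from the start, the final form is 2.8 kcal/mol higher. The guess of 6.0 kcal/mol for the end minus the start came out 3.2 kcal/mol too high. The product form faces a return barrier of 4.3 kcal/mol. What does that form look like? At the end H5 is still on N5 and holds O7, and the two ions lie together as a pair. The drawing leaves it out, but at the end H8a is still held by Fe8 as well.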